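I start with the drawing. The nitro case is `o1[cH:1][cH:3][cH:4][cH:2]1.O=[N+]([O-])[CH:5]=[CH2:6]>>O=[N+]([O-])[C@@H:5]1[C@H:2]2O[C@H:1]([CH:3]=[CH:4]2)[CH2:6]1`. The diene is `[cH:4]1[cH:3][cH:1]o[cH:2]1`, a five-membered ring with oxygen bonded to C1 and C2. The dienophile `[CH2:6]=[CH:5][N+](=O)[O-]` has the nitro group on C5, and C6 is a bare methylene end. The other member has the same diene and the dienophile `[CH2:6]=[CH:5]C(=O)OC`, with a methoxycarbonyl group on C5. That is the one change. The group sits directly on a reacting atom. I mark the new bonds: C1-C6 forms and C2-C5 forms. C6-C5 drops to a single bond, C1-C3 and C4-C2 drop to single bonds, and C3-C4 rises to a double bond.

From the structures alone one would expect both groups to draw electrons out of the dienophile. The forecaster reasoned that the barrier would follow the strength of that pull. The nitro group was thought to be the stronger acceptor, because its positively charged nitrogen would pull directly on C5. The methoxycarbonyl group should pull to a lesser degree, since its carbonyl would be attached through a neutral carbon. The forecaster expected the nitro member to have the lower barrier, and it guessed a size for the gap.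

Now to the calculation, where energies are given in electronic energy at ωB97M-V/def2-TZVP//B3LYP-D3(BJ)/def2-SVP in the gas phase and a barrier is counted from the separated molecules, unless something else is named. The blind forecast that the nitro member would have the lower barrier holds: the barrier in electronic energy above the separated molecules at ωB97M-V/def2-TZVP//B3LYP-D3(BJ)/def2-SVP in the gas phase for the nitro member, 15.3 kcal/mol, is lower than that for the methoxycarbonyl member, 17.8 kcal/mol. In the calculation, the barrier in electronic energy above the separated molecules at ωB97M-V/def2-TZVP//B3LYP-D3(BJ)/def2-SVP in the gas phase of the nitro member lies 2.5 kcal/mol below that of the methoxycarbonyl member. The blind forecast of 4.0 kcal/mol for the gap by which the nitro member would lie below the other, both barriers taken in electronic energy above the separated molecules at ωB97M-V/def2-TZVP//B3LYP-D3(BJ)/def2-SVP in the gas phase, came out 1.5 kcal/mol too large, which counts as a hit. A second look at the barriers: the barrier in electronic energy above the separated molecules at B3LYP-D3(BJ)/def2-SVP in the gas phase for the methoxycarbonyl member, 14.1 kcal/mol, is higher than that for the nitro member, 11.0 kcal/mol.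

I turn to each transition state. The group stands on C5. I ask about C2-C5. In the optimised structures, C2-C5 at the transition state of the methoxycarbonyl member, 2.34 Å, is shorter than that bond at the transition state of the nitro member, 2.41 Å. Next I take C1-C6 and the progress of both bonds. For how far a bond has come, the bond orders are of Wiberg's kind, in the IAO basis, at B3LYP-D3(BJ)/def2-SVP. The two members are about the same in the C1-C6 distance, the share of its change in bond order that C1-C6 has made and the share of its change in bond order that C2-C5 has made, all at the transition state. Inside each member I compare the two new bonds. C1-C6 is further along than C2-C5 at the transition state of the nitro member, and at the transition state of the methoxycarbonyl member, C2-C5 is less advanced than C1-C6. Where on the path does each saddle point stand? The transition state is central in both members.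

I turn to the end of the step. The products are `O=[N+]([O-])[C@H]1C[C@H]2C=C[C@@H]1O2` and `COC(=O)[C@@H]1C[C@@H]2C=C[C@H]1O2`. As computed, the reaction energy in electronic energy between the separate, relaxed molecules of the two sides at ωB97M-V/def2-TZVP//B3LYP-D3(BJ)/def2-SVP in the gas phase for the methoxycarbonyl member, -14.0 kcal/mol, is higher than that for the nitro member, -16.6 kcal/mol.

Which way does the barrier go with the C2-C5 distance at the transition state?

In this pair the lower barrier in electronic energy above the separated molecules at ωB97M-V/def2-TZVP//B3LYP-D3(BJ)/def2-SVP in the gas phase goes with the longer C2-C5 distance at the transition state.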